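`CC[C:5]#[N+:3][CH2-:9].C[C:1]1=[CH:8]C1>>CC[C:5]1=[N:3][CH2:9][C@H:8]2C[C@@:1]12C`

`[CH:5]#[N+:3][CH2-:9].C[C:1]1=[CH:8]C1>>C[C@@:1]12C[C@@H:8]1[CH2:9][N:3]=[CH:5]2`

The two reactions shown share their class: either one, taken from left to right as drawn, is a 1,3-dipolar cycloaddition of a nitrile ylide to an alkene.

The single change between the two reactions is the group on C5: an ethyl group in the ethyl member, a hydrogen atom in the hydrogen member. On the left-hand side of each member stand two molecules, a nitrile ylide with the chain C5, N3, C9 and a methylcyclopropene whose ring double bond joins C1 and C8. On the right-hand side stands one molecule, in which a five-membered ring is fused to a three-membered ring. In both members this molecule has two bonds that the left-hand side lacks, C5-C1 and C9-C8. No bond is gone entirely: C1-C8 drops to a single bond, the carbon-nitrogen triple bond appears as a double bond, and the formal charges on N3 and C9 are absent. The changed group sits directly on C5 on each side, an atom whose bonds change: at the end of the ylide chain on the left, and on the ring carbon double-bonded to N3 on the right.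

The level B3LYP-D3(BJ)/def2-SVP and the gas phase are common to the four reaction energies; both reaction energies are defined alike: the difference between the separate, relaxed molecules of the two sides, with the left-hand side subtracted; lower means further towards the negative; at 1.0 kcal/mol or less apart, two reaction energies are too close to call; reactants and products keep the structures optimised at B3LYP-D3(BJ)/def2-SVP, where their harmonic frequencies are computed as well; the conditions behind a free energy are an ideal gas at 1 atm for each molecule, and 298.15 K; both reactions join two molecules into one; the entropy lost with the free motion of two molecules enters only the free energy, with a plus sign.

The ethyl member's reaction energy in electronic energy amounts to -95.8 kcal/mol, the hydrogen member's to -94.0 kcal/mol, so that the ethyl member lies 1.8 kcal/mol lower.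

In free energy the ethyl member shows a reaction energy of -75.1 kcal/mol, the hydrogen member one of -73.8 kcal/mol; the two differ by 1.3 kcal/mol, with the ethyl member the lower.

Subtracting the ethyl member's reaction energy from the hydrogen member's gives the energy of a formal exchange: the hydrogen member's reaction forwards, the ethyl member's backwards.

From electronic energy to free energy, +20.7 kcal/mol is the shift of the ethyl member's reaction energy and +20.2 kcal/mol that of the hydrogen member's: the difference goes from +1.8 kcal/mol to +1.3 kcal/mol, a change of 0.5 kcal/mol.

For 328 counted pairs from 315 reactions of the class, the median shift of a reaction energy is 19.5 kcal/mol in size, the median change of a difference 0.5 kcal/mol; eight in ten differences change by 0.9 kcal/mol or less; a lower member can be named in electronic energy in 225 pairs: in free energy the same member is lower in 198, the other in none, and the call is too close in 27; this pair is one of the pairs counted for the class.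

If a pair is a new one of this class, take the difference in free energy to be its value in electronic energy: within 0.9 kcal/mol of that value eight times out of ten; the ranking is kept in 198 of 225 ranked pairs; one reaction energy alone shifts by 19.5 kcal/mol in the median, at least double the 0.5 kcal/mol of a difference; the accuracy of the harmonic treatment is not what these counts test.

In this pair the difference changes by 0.5 kcal/mol, within the rule's 0.9 kcal/mol; in electronic energy as in free energy, the lower reaction energy belongs to the ethyl member.

How often such an estimate holds was counted on some computed cases of the class; for further cases it may hold less often.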